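A forecaster had the drawn structures, the bonds that change, the level and the medium in hand, and no number of the calculation was in view. The reaction as drawn is `CC(C)/[CH:2]=[S+:1]/[O-:8].COC(OC)[C:4]#[CH:5]>>COC(OC)[C:4]1=[CH:5][O:8][S:1][C@H:2]1C(C)C`. The step drawn here, read from left to right, is a 1,3-dipolar cycloaddition of a sulfine (a thiocarbonyl oxide) to an alkyne. Partner A is `CC(C)/[CH:2]=[S+:1]/[O-:8]`, which bears S1, C2 and O8, and partner B is `[CH:5]#[C:4]C(OC)OC`, which bears C4 and C5.

In partner A, S1 is double-bonded to C2 and carries O8; S1 has a positive formal charge, O8 has a negative one, and C2 bears an isopropyl group. In partner B, C4 and C5 share a triple bond, C5 is the terminal carbon, and C4 bears a dimethoxymethyl group. C2-C4 and O8-C5 are the two bonds that form, and they close a five-membered ring of S1, C2, C4, C5 and O8. C2-S1 drops to a single bond, and C4-C5 drops to a double bond.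

From these structures the forecaster pictured C2 as the nucleophilic end of the dipole, probably mistakenly, since in a sulfine that end is usually the oxygen. In the forecaster's picture C2 would then attack C4, and the terminal C5 would be left to bond to the supposedly less nucleophilic O8. The dimethoxymethyl group should withdraw by induction and should make C4 the more electrophilic alkyne carbon. The forecaster reasoned that the carbon-carbon interaction would dominate the early bonding, so C2-C4 should be noticeably shorter than O8-C5, which should stay long. The barrier in free energy should combine the electronic barrier expected for a moderately reactive sulfine and an only slightly biased alkyne with an entropic penalty for joining two molecules. Two strong sigma bonds should form at the expense of weaker pi bonds, and the step should run clearly downhill. The forming bonds should still be well extended at the saddle point. The forecaster concluded that the transition state would sit at neither extreme and would be central.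

The optimised saddle point has C2-C4 measuring 2.27 Å at the transition state. The forecast of 2.15 Å for C2-C4 was 0.12 Å too short, which counts as a hit. The second forming bond appears with O8-C5 measuring 2.08 Å. The forecast of 2.45 Å for O8-C5 was 0.37 Å too long. The closed ring has C2-C4 measuring 1.52 Å at the product end of the path and O8-C5 measuring 1.35 Å.

How far have these bonds come at the saddle point? Bond orders are Wiberg bond orders in the IAO basis and charges are IAO charges, at B3LYP-D3(BJ)/def2-SVP. The structure carries C2-C4 with a bond order of 0.32 at the transition state and O8-C5 with a bond order of 0.33. C2-C4 has covered 32% of the way to its product bond order, and O8-C5 has covered 29% of the way to its product bond order. On average the two forming bonds stand at 31% of their change in bond order. The blind forecast that the transition state would be central does not hold: the saddle point is early. The path runs in one stage, and along the path C2-C4 and O8-C5 change together. The remaining bonds of the reacting ring appear as C2-S1 with a bond order of 1.36 at the transition state, C4-C5 with a bond order of 2.48 and S1-O8 with a bond order of 1.14.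

The energies come next. What follows is free energy (low modes after Grimme, 1 M) at ωB97M-V/def2-TZVP on geometries from B3LYP-D3(BJ)/def2-SVP in the gas phase wherever nothing else is named, with each barrier counted from the separated molecules. Partner A offers the HOMO of partner A at -6.6 eV at B3LYP-D3(BJ)/def2-SVP and the LUMO of partner A at -1.9 eV at B3LYP-D3(BJ)/def2-SVP. Partner B offers the HOMO of partner B at -7.5 eV at B3LYP-D3(BJ)/def2-SVP and the LUMO of partner B at 0.7 eV at B3LYP-D3(BJ)/def2-SVP. The gap from the HOMO of partner B to the LUMO of partner A at B3LYP-D3(BJ)/def2-SVP, 5.5 eV, is smaller than the gap from the HOMO of partner A to the LUMO of partner B at B3LYP-D3(BJ)/def2-SVP, 7.3 eV.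

The next question is what it costs to bring the partners to the geometry of the saddle point. The 11.9 kcal/mol of electronic energy to distort partner A, the 10.3 kcal/mol of electronic energy to distort partner B and the electronic interaction energy of -14.0 kcal/mol between them add up to the barrier of 8.2 kcal/mol in electronic energy above the separated molecules at B3LYP-D3(BJ)/def2-SVP in the gas phase. The electronic distortion energy of partner A at B3LYP-D3(BJ)/def2-SVP in the gas phase, 11.9 kcal/mol, is larger than that of partner B, 10.3 kcal/mol.

The calculation assigns the step a reaction energy of -39.3 kcal/mol in free energy (low modes after Grimme, 1 M) between the separate, relaxed molecules of the two sides at ωB97M-V/def2-TZVP//B3LYP-D3(BJ)/def2-SVP in the gas phase. The step itself carries a barrier in free energy (low modes after Grimme, 1 M) above the separated molecules at ωB97M-V/def2-TZVP//B3LYP-D3(BJ)/def2-SVP in the gas phase that comes to 33.2 kcal/mol. The blind forecast of 27.0 kcal/mol for the barrier in free energy (low modes after Grimme, 1 M) above the separated molecules at ωB97M-V/def2-TZVP//B3LYP-D3(BJ)/def2-SVP in the gas phase was 6.2 kcal/mol too low.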